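`C/[CH:4]=[CH:1]/[CH:5]=[CH:6]/Cl.C[N:9]=[O:2]`

Let us start with the bonds. C6-N9 forms and C4-O2 forms; these are the two new bonds between the diene `C/[CH:4]=[CH:1]/[CH:5]=[CH:6]/Cl` and its partner `C[N:9]=[O:2]`. Within the diene, C6-C5 drops to a single bond and C1-C4 drops to a single bond, while C5-C1, the single bond in the middle, rises to a double bond. In the partner, N9-O2 drops to a single bond. We write it out with labels, `C/[CH:4]=[CH:1]/[CH:5]=[CH:6]/Cl.C[N:9]=[O:2]>>C[C@H:4]1[CH:1]=[CH:5][C@@H:6](Cl)[N:9](C)[O:2]1`, and we see where the groups end up. The chlorine stays on C6, which now carries N9. The methyl group of the diene stays on C4, which now carries O2. The product `C[C@H]1C=C[C@@H](Cl)N(C)O1` is a ring of six atoms as drawn.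

At the saddle point the reacting atoms form a ring of six atoms, and the approach is exo. The structures of that saddle point and of the minima on both sides were optimised at B3LYP-D3(BJ)/def2-SVP in the gas phase. Every other level we look at today is a single point on those structures.

What do we want to know? How high is the climb from the two separate molecules to this saddle point? And how does the number differ when we name another level on the same set of structures?

We fix our convention before any energy goes on the board: unless something else is named, an energy here is an electronic energy at B3LYP-D3(BJ)/def2-SVP in the gas phase, and a barrier is counted from the separated molecules.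

We take the shifts one at a time. We begin by leaving the basis set alone and removing the correction term from the name: going from B3LYP-D3(BJ)/def2-SVP to B3LYP/def2-SVP//B3LYP-D3(BJ)/def2-SVP, in electronic energy in the gas phase, raises the barrier, counted from the separated molecules, by 7.5 kcal/mol. Next we keep the name of the geometry's own level and exchange only the basis set: going from B3LYP-D3(BJ)/def2-SVP to B3LYP-D3(BJ)/def2-TZVP//B3LYP-D3(BJ)/def2-SVP, in electronic energy in the gas phase, raises the barrier, counted from the separated molecules, by 4.1 kcal/mol. Then we exchange both parts of the name: going from B3LYP-D3(BJ)/def2-SVP to M06-2X/def2-TZVP//B3LYP-D3(BJ)/def2-SVP, in electronic energy in the gas phase, raises the barrier, counted from the separated molecules, by 9.5 kcal/mol.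

Now the barriers themselves, in the same order of levels. For the level of the geometry, we write down a barrier of 10.8 kcal/mol in electronic energy above the separated molecules at B3LYP-D3(BJ)/def2-SVP in the gas phase. Beside it on the board comes a barrier of 18.4 kcal/mol in electronic energy above the separated molecules at B3LYP/def2-SVP//B3LYP-D3(BJ)/def2-SVP in the gas phase. The third entry is a barrier of 14.9 kcal/mol in electronic energy above the separated molecules at B3LYP-D3(BJ)/def2-TZVP//B3LYP-D3(BJ)/def2-SVP in the gas phase. The fourth entry for this saddle point is a barrier of 20.3 kcal/mol in electronic energy above the separated molecules at M06-2X/def2-TZVP//B3LYP-D3(BJ)/def2-SVP in the gas phase.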